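`N[C:9](=O)[CH3:3].[O:7]=[N:5][NH2:1]`

Notes to self on the insertion of a nitroso nitrogen into the carbon-carbon bond of an amide. On seeing the structures, the forecaster thought of a methyl group that would hop across a tightening triangle of C3, C9 and N5. The forecaster reasoned that this triangle would offer no wider cycle of bonds to spread the electron reorganisation and no leaving group. The forecaster argued that the carbon-carbon bond to be given up should be a strong sigma bond, and it reasoned that the methyl group would have no good motive to leave the carbonyl carbon. The amino group on N5 was thought to give the nitrogen no help in taking on a second carbon. The forecaster judged that the product, with its nitrogen-oxygen double bond traded for a single one, should lie above the reactants in energy. From that the forecaster inferred a costly step without driving force, and it expected a saddle point that would look like the product. For the geometry, the forecaster pictured the methyl carbon caught between origin and destination, so that its new bond to nitrogen would still be stretched. The bond from the carbonyl carbon to nitrogen was expected to develop ahead of it through attack of N5 on the amide carbon, and it should therefore be close to made at the saddle point.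

Now the bookkeeping from the drawn structures, for my own orientation. The whole step is `N[C:9](=O)[CH3:3].[O:7]=[N:5][NH2:1]>>N[C:9](=O)[N+:5]([O-:7])([NH2:1])[CH3:3]`. Names first: partner A is `[NH2:1][N:5]=[O:7]`, which bears N1, N5 and O7, and partner B is `[CH3:3][C:9](N)=O`, which bears C3 and C9. Two bonds form, C3-N5 and C9-N5, and one bond breaks, C3-C9. N5 ends up with four neighbours and a formal positive charge, while O7 carries the formal negative charge. Three of the labelled atoms make the ring at the transition state, and N1 and O7 hang outside it.

On to the geometry of the optimised saddle point, starting with the migrating methyl carbon. The calculation places C3-N5 at 2.24 Å at the transition state. The forecast of 2.10 Å for C3-N5 was 0.14 Å too short, which counts as a hit. For reference, the finished bond is C3-N5 at 1.50 Å at the product end of the path. The carbonyl carbon is the other contact of N5, and here the saddle point shows C9-N5 at 1.49 Å at the transition state. For this second distance, the forecast of 1.75 Å for C9-N5 was 0.26 Å too long. The bond being given up stands as C3-C9 at 2.08 Å, against C3-C9 at 1.51 Å at the reactant end of the path.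

Next question: how far has each bond come? A convention before any of that: bond orders are Wiberg bond orders in the IAO basis and charges are IAO charges, at B3LYP-D3(BJ)/def2-SVP. In those terms I find C9-N5 with a bond order of 0.82 at the transition state and C3-N5 with a bond order of 0.29. As progress, C9-N5 has made 111% of its change in bond order, and C3-C9 has made 67% of its change in bond order. For the methyl contact, C3-N5 has made 30% of its change in bond order. Over the set, the three forming and breaking bonds have made 69% of their change in bond order on average. On the place of the saddle point along the path, the blind forecast that the transition state would be late holds: this is a late transition state.

What does it take to get there? Convention for what comes now: energies are given in electronic energy at ωB97M-V/def2-TZVP//B3LYP-D3(BJ)/def2-SVP in the gas phase, unless something else is named, and a barrier is counted from the separated molecules. Splitting the climb between the two molecules, the 7.7 kcal/mol of electronic energy to distort partner A, the 59.2 kcal/mol of electronic energy to distort partner B and the electronic interaction energy of -12.5 kcal/mol between them add up to the barrier of 54.4 kcal/mol in electronic energy above the separated molecules at B3LYP-D3(BJ)/def2-SVP in the gas phase. The number to keep for the height of this step is a barrier of 62.8 kcal/mol in electronic energy above the separated molecules at ωB97M-V/def2-TZVP//B3LYP-D3(BJ)/def2-SVP in the gas phase. Set against that, the blind forecast of 75.0 kcal/mol for the barrier in electronic energy above the separated molecules at ωB97M-V/def2-TZVP//B3LYP-D3(BJ)/def2-SVP in the gas phase was 12.2 kcal/mol too high.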